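`O=C[C:7]([CH:8]=[CH2:6])=[CH2:5].c1ccc([CH:3]=[S:4])cc1`

The ring to keep in view has six atoms, C3, S4, C5, C7, C8 and C6, and it belongs to this step: `O=C[C:7]([CH:8]=[CH2:6])=[CH2:5].c1ccc([CH:3]=[S:4])cc1>>O=C[C:7]1=[CH:8][CH2:6][C@@H:3](c2ccccc2)[S:4][CH2:5]1`. Walking around it: C5 and C6 are the two methylene ends of the four-carbon chain of `[CH2:6]=[CH:8][C:7](=[CH2:5])C=O`, and C3 and S4 are the carbon and the sulfur of the thiocarbonyl group of `[S:4]=[CH:3]c1ccccc1`. C7 carries the aldehyde group, and C3 carries the phenyl ring. C6-C3 is a new bond and C5-S4 is a new bond, so two bonds form and the six-membered ring of `O=C[C:7]1=[CH:8][CH2:6][C@@H:3](c2ccccc2)[S:4][CH2:5]1` closes. Around that ring, C8-C7 rises to a double bond, and C6-C8, C7-C5 and C3-S4 each drop to a single bond.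

The step drawn here, read from left to right, is a hetero-Diels-Alder reaction of a diene with a thiocarbonyl compound.

The saddle point on this path is endo, with phenyl as the reference group. So what do I quote as the barrier of this one saddle point? What happens to that figure when I go from one kind of energy to the next? And where does the step lead?

The convention comes before any figure: what follows is electronic energy at ωB97M-V/def2-TZVP on geometries from B3LYP-D3(BJ)/def2-SVP in the gas phase, with each barrier counted from the separated molecules, wherever nothing else is named. Starting from the bare electronic energy, the saddle point sits at a 6.9 kcal/mol barrier at ωB97M-V/def2-TZVP//B3LYP-D3(BJ)/def2-SVP in the gas phase, in electronic energy, above the separated molecules.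

Zero-point energy is the vibrational energy that a molecule keeps even in its lowest vibrational state. With that term counted, the calculation has an 8.0 kcal/mol barrier at ωB97M-V/def2-TZVP//B3LYP-D3(BJ)/def2-SVP in the gas phase, in electronic energy with zero-point energy, above the separated molecules. Read as a shift, at B3LYP-D3(BJ)/def2-SVP in the gas phase, electronic energy with zero-point energy in place of electronic energy raises the barrier, counted from the separated molecules, by 1.1 kcal/mol.

Enthalpy is the next entry in my notes, with a 7.4 kcal/mol barrier at ωB97M-V/def2-TZVP//B3LYP-D3(BJ)/def2-SVP in the gas phase, in enthalpy, above the separated molecules. As a shift, at B3LYP-D3(BJ)/def2-SVP in the gas phase, enthalpy in place of electronic energy moves the barrier, counted from the separated molecules, by 0.5 kcal/mol: the two values count as about the same.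

Free energy comes after that, with a 21.4 kcal/mol barrier at ωB97M-V/def2-TZVP//B3LYP-D3(BJ)/def2-SVP in the gas phase, in free energy (harmonic, 1 atm), above the separated molecules. Once more as a shift, at B3LYP-D3(BJ)/def2-SVP in the gas phase, free energy (harmonic, 1 atm) in place of electronic energy raises the barrier, counted from the separated molecules, by 14.5 kcal/mol.

The treatment of the low modes is the next thing to vary, and here the saddle point stands at a 22.2 kcal/mol barrier at ωB97M-V/def2-TZVP//B3LYP-D3(BJ)/def2-SVP in the gas phase, in free energy (low modes after Grimme, 1 atm), above the separated molecules.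

The standard state is the last setting to change. For the harmonic treatment, that change brings a 19.5 kcal/mol barrier at ωB97M-V/def2-TZVP//B3LYP-D3(BJ)/def2-SVP in the gas phase, in free energy (harmonic, 1 M), above the separated molecules. For the Grimme treatment, it brings a 20.3 kcal/mol barrier at ωB97M-V/def2-TZVP//B3LYP-D3(BJ)/def2-SVP in the gas phase, in free energy (low modes after Grimme, 1 M), above the separated molecules.

Now the far end of the path, the product ring. The path ends with a reaction energy of -25.2 kcal/mol at B3LYP-D3(BJ)/def2-SVP in the gas phase, in electronic energy, between the minima at the two ends of the path. The same pair of minima has a reaction energy of -30.8 kcal/mol at ωB97M-V/def2-TZVP//B3LYP-D3(BJ)/def2-SVP in the gas phase, in electronic energy, between the minima at the two ends of the path.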